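Groups at the reacting atoms, read off the left side of `COC(=O)[C:6]1=[C:2](c2cc(F)cc(F)c2)[N:7](C)[C:9](=[O:3])[C:8]1=[O:1]>>COC(=O)[C:6](/[C:2](c1cc(F)cc(F)c1)=[N:7]/C)=[C:8]=[O:1].[C-:9]#[O+:3]`: C6 carries a methyl ester group, C2 carries a difluorophenyl ring with its two fluorines on the meta positions, N7 carries a methyl group, and C9 and C8 each carry a carbonyl oxygen, O3 on C9 and O1 on C8. The step drawn here, read from left to right, is a loss of carbon monoxide from a pyrrole-2,3-dione to an imidoylketene.

Now the account, for later me. The reactant is a five-membered ring of C6, C2, N7, C9 and C8. Inside it, C6 and C2 share the one carbon-carbon double bond of the ring, N7 is bonded to C2 and to C9, and the two carbonyl carbons C9 and C8 stand side by side, with C8 bonded on to C6. N7 therefore has three carbons on it: C2, C9 and its methyl carbon.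

Two bonds break: N7-C9 and C9-C8. These are the two ring bonds that hold C9, and with both gone C9 departs with O3 as carbon monoxide, drawn with a formal minus charge on C9 and a formal plus charge on O3. C9-O3 rises to a triple bond. The ring is open in the product, and nothing new gets joined: every bond in the products links atoms that are already bonded in the reactant.

The rest is a shift of bond orders along the four ring atoms that remain. N7-C2 rises to a double bond. C6-C2 drops to a single bond. C8-C6 rises to a double bond. C8 then stands between two double bonds, one to C6 and one to O1, and that is the ketene unit. C6 keeps its ester group, C2 keeps its difluorophenyl ring, and N7 keeps its methyl group. One molecule goes in and two come out: the open-chain ketene and carbon monoxide.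

How far a bond has come means the share that it has made of its change in Wiberg bond order between the path's two ends; energies are electronic, at B3LYP-D3(BJ)/def2-SVP, in the gas phase, counted from the minimum at the reactant end of the path. 44.7 kcal/mol up to the saddle point, +34.9 kcal/mol from end to end of the path. The saddle point in numbers: N7-C9 2.11 Å (bond order 0.30) and C9-C8 2.26 Å (bond order 0.24). There the two breaking bonds have come 73% of their way on the mean; in its class, 128 steps computed alike, the median is 74% and eight of ten lie between 72% and 77%: this step lies at the lower edge of that span, within a point of its end. Of these steps the half with a reaction energy of +37.8 kcal/mol or under has its saddle points at a median of 73%, the other half at 75%: in this class the bonds have come less far at the saddle points of the less uphill steps; this step is of the less uphill half. Three classes computed alike, in the order of their median reaction energies, each with that median and with the median of how far the bonds have come at its saddle points: 32 steps of the kind an uncatalysed four-centre hydrosilylation of a carbonyl group: -36.1 kcal/mol, 42%; 674 steps of the kind a 1,3-dipolar cycloaddition of a diazo compound to an alkene: -23.3 kcal/mol, 34%; this step's own class, 128 steps: +37.8 kcal/mol, 74%. A next step of this step's class has 3 points to allow for around the class's median: eight of ten or more of its steps keep within that; less far the less uphill that next step is. This step's reaction energy is better taken from ωB97M-V/def2-TZVP, which on the same geometries gives +25.4 kcal/mol. At ωB97M-V/def2-TZVP the median reaction energy for this step's class would be about +29 kcal/mol in place of +37.8 kcal/mol. At ωB97M-V/def2-TZVP the median reaction energy for the 1,3-dipolar cycloaddition of a diazo compound to an alkene would be about -31 kcal/mol in place of -23.3 kcal/mol.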